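Which bonds change between the two sides of the step `COC(=O)C[C:5]#[CH:9].C[BH:6]C>>COC(=O)C[C:5](=[CH2:9])[B:6](C)C`, and what margin does this step teach for a further step of its class? C5-B6 and C9-H6 have to be made, and B6-H6 has to be broken. The step drawn here, read from left to right, is a hydroboration of an alkyne by a free monomeric borane, boron and hydrogen adding to one side over four centres. On the left stand two molecules. The alkyne `[CH:9]#[C:5]CC(=O)OC` is a methyl ester whose methylene carbon is bonded to C5, the inner carbon of the triple bond; C9, the outer carbon, carries one hydrogen. The borane `C[BH:6]C` is dimethylborane: B6 carries two methyl groups and H6. On the right stands one molecule, `[CH2:9]=[C:5](CC(=O)OC)[B:6](C)C`, a methyl ester with a boron-bearing alkene in place of the alkyne. C5-C9 is drawn triple on the left and double on the right. C5-B6 is a new bond that places boron on the inner carbon, the one next to the methylene group. H6 passes from B6 to C9, so C9 is a methylene end with two hydrogens. C5 carries three neighbours: C9, B6 and the methylene carbon of the ester side chain. B6 carries three carbons, its two methyl groups and C5, and no hydrogen. By reaction energy is meant the difference between the separate, relaxed molecules of the two sides; one set of geometries, optimised at B3LYP-D3(BJ)/def2-SVP, serves both levels; the energies are electronic, in the gas phase. This step's reaction energy is -49.8 kcal/mol at M06-2X/def2-TZVP and -51.6 kcal/mol at ωB97M-V/def2-TZVP: a shift of -1.8 kcal/mol. Among the 104 steps counted for this class, the shift has its median at -1.9 kcal/mol; -2.3 kcal/mol to -1.4 kcal/mol holds eight of ten; this step is among those counted and lies inside that span. For a further step in this class, the class's rule gives its reaction energy at ωB97M-V/def2-TZVP as the one at M06-2X/def2-TZVP less 1.9 kcal/mol, usually to within 0.5 kcal/mol, as far as that span reaches from the median; such a margin covers the move from one level to the other and says nothing of the error left at the second. On this step: -49.8 kcal/mol less 1.9 kcal/mol gives -51.7 kcal/mol, against -51.6 kcal/mol at ωB97M-V/def2-TZVP; 0.1 kcal/mol apart, inside the margin.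

How often such an estimate holds was counted on some computed cases of the class; for further cases it may hold less often.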